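For the step `[CH3:5][OH:7].CC(C)OC[C:6](C)=[O:9]>>[CH2:5]=[O:7].CC(C)OC[C@H:6](C)[OH:9]`, which bonds change, where does the transition state lie, and how high is the barrier?

C5 carries O7 and H5, and O7 carries H7. C5 and O7 are neighbours, as are C6 and O9. C6 is a carbonyl carbon, double-bonded to O9. It bears a methyl group and a methylene group, and that methylene leads through an ether oxygen to an isopropyl group. Neither C6 nor O9 carries a hydrogen as drawn. Two bonds break, H5-C5 and O7-H7, and two bonds form, H5-C6 and H7-O9. C5-O7 rises to a double bond, and C6-O9 drops to a single bond. The products are `C=O` and `CC(C)OC[C@H](C)O`. The step drawn here, read from left to right, is an uncatalysed transfer of two hydrogens from an alcohol to a carbonyl group.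

The forecaster reasoned that a neutral cyclic arrangement would have to carry the whole burden, with no acid, base or metal to organize it. The forecaster reasoned that H5 would leave a weakly activated carbon and reach a carbonyl carbon of limited electrophilicity. The forecaster concluded that such a transfer would be expensive. The forecaster expected H7-O9 to change before H5-C6, since moving H7 onto O9 should make C6 a better acceptor and C5 a better donor of H5. The forecaster pictured one transition state with no intermediate, so the path should run in one stage. The forecaster assumed the step would be uphill, so the transition state should be late.

Now to the calculation. For the numbers that follow, the level is B3LYP-D3(BJ)/def2-SVP in the gas phase and the energies are given in electronic energy, unless something else is named; a barrier is counted from the complex of the two partners. By bond order is meant the Wiberg bond order in the IAO basis, by charge the IAO charge.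

For the atoms H5 and H7, 24% into the stretch of the path in which the bonds change, the electronic energy at B3LYP-D3(BJ)/def2-SVP in the gas phase stands at 22.6 kcal/mol above the complex of the two partners; H5-C6 is 1.63 Å long (bond order 0.13), H7-O9 is 1.44 Å long (0.19), H5-C5 is 1.13 Å long (0.81), O7-H7 is 1.00 Å long (0.69).

Where does the transition state lie? The transition state comes at 40% of the stretch of the path in which the bonds change. The blind forecast that the transition state would be late does not hold: judged by how far the bond changes have come at the transition state, 51% on average (under 40% early, over 60% late), the transition state is central; the per cent of the stretch says where it lies on the way, which is another measure.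

How do the two bonds at each hydrogen compare there? At the transition state, H7-O9 and O7-H7 are about equally far along, and at the transition state, H5-C5 and H5-C6 are about equally far along.

How high is the transition state? The calculation gives a barrier of 38.8 kcal/mol in electronic energy above the complex of the two partners at ωB97M-V/def2-TZVP//B3LYP-D3(BJ)/def2-SVP in the gas phase. Beside it stands a barrier of 34.1 kcal/mol in electronic energy above the complex of the two partners at B3LYP-D3(BJ)/def2-SVP in the gas phase. The blind forecast of 45.0 kcal/mol for the barrier in electronic energy above the complex of the two partners at B3LYP-D3(BJ)/def2-SVP in the gas phase lies 10.9 kcal/mol over the calculated value.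

Do H7-O9 and H5-C6 change together or one after the other? The blind forecast that H7-O9 would change before H5-C6 along the path does not hold: along the path H7-O9 and H5-C6 change together. H7-O9 is half changed at 39% of the stretch of the path in which the bonds change, and H5-C6 is half changed at 41% of that stretch. As for the shape of the path, the blind forecast that the path would run in one stage holds: along the path the bonds change in one stage.

Turning to C5 and O7, 50% into the stretch of the path in which the bonds change, the electronic energy at B3LYP-D3(BJ)/def2-SVP in the gas phase stands at 29.9 kcal/mol above the complex of the two partners; H5-C6 is 1.18 Å long (bond order 0.68), H7-O9 is 1.02 Å long (0.66), H5-C5 is 1.51 Å long (0.24), O7-H7 is 1.41 Å long (0.21).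

At 50% of that stretch the path is not yet at its end: the energy there lies 19.1 kcal/mol above the minimum at the product end of the path. The step comes out with a reaction energy of 10.8 kcal/mol in electronic energy between the minima at the two ends of the path at B3LYP-D3(BJ)/def2-SVP in the gas phase.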